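In `CC(C)(C)[C@@:1]1(C)[CH:6]=[CH:4][C:5]1=O` a four-membered ring joins C1, C6, C4 and C5. C1 carries a methyl group and a tert-butyl group, and its two ring bonds go to the carbonyl carbon C5 and to the alkene carbon C6. C6 and C4 each carry one hydrogen and share the ring's double bond. C5 carries the oxygen and is bonded to C4. Both alkyl groups therefore sit on one end of the bond that is to be cut, and the carbonyl group sits on the other.

The E-alkene path is drawn as `CC(C)(C)[C@@:1]1(C)[CH:6]=[CH:4][C:5]1=O>>CC(C)(C)/[C:1](C)=[CH:6]/[CH:4]=[C:5]=O`, and the Z-alkene path as `CC(C)(C)[C@@:1]1(C)[CH:6]=[CH:4][C:5]1=O>>CC(C)(C)/[C:1](C)=[CH:6]\[CH:4]=[C:5]=O`. One bond breaks, and the reactant is the same on both paths. C5-C1 breaks and the ring opens to a chain with a ketene end. C6-C1 rises to a double bond, C4-C6 drops to a single bond, and C5-C4 rises to a double bond. The bonds that change are thus the same on both paths, and the fork goes by the name of the new alkene. In the E-alkene product `C/[C:1](=[CH:6]\[CH:4]=[C:5]=O)C(C)(C)C`, the tert-butyl group and C4 stand on opposite sides of C6-C1. In the Z-alkene product `C/C(=C/C=C=O)C(C)(C)C`, they stand on the same side, and the methyl group takes the other place.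

This leaves several questions open. How high is the barrier on each path, and by how much do the two differ? Where on the path does each transition state stand? How far has the breaking bond come at each of them? How does each product stand against the common reactant?

The energies come first, and energies are given in electronic energy at ωB97M-V/def2-TZVP//B3LYP-D3(BJ)/def2-SVP in the gas phase, unless something else is named, and a barrier is counted from the reactant at its lowest located minimum. The two saddle points can be set side by side: going from the E-alkene path to the Z-alkene path raises the barrier in electronic energy above the reactant at its lowest located minimum at ωB97M-V/def2-TZVP//B3LYP-D3(BJ)/def2-SVP in the gas phase by 1.9 kcal/mol, from 31.7 kcal/mol to 33.6 kcal/mol. The E-alkene path is favoured over the Z-alkene path, of the paths computed.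

The next questions concern the transition states themselves, and for these bond orders are Wiberg bond orders in the IAO basis and charges are IAO charges, at B3LYP-D3(BJ)/def2-SVP. Where do the two saddle points lie along the path? The transition state is late in both paths. And what of the breaking bond and the two atoms that it joins? The two paths are about the same in the share of its change in bond order that C5-C1 has made, the charge on C5 and the charge on C1, all at the transition state.

The drawn structures part at the product alkene, and the next quantity is the energy of each product. The E-alkene path has a reaction energy of -2.1 kcal/mol in electronic energy between the reactant and the product, each at its lowest located minimum at ωB97M-V/def2-TZVP//B3LYP-D3(BJ)/def2-SVP in the gas phase on the E-alkene path. The Z-alkene path has a reaction energy of 1.9 kcal/mol in electronic energy between the reactant and the product, each at its lowest located minimum at ωB97M-V/def2-TZVP//B3LYP-D3(BJ)/def2-SVP in the gas phase on the Z-alkene path.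

The barriers appear once more in a second pair of values: the barrier in electronic energy above the reactant at its lowest located minimum at B3LYP-D3(BJ)/def2-SVP in the gas phase on the E-alkene path, 28.2 kcal/mol, is lower than that on the Z-alkene path, 29.8 kcal/mol.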